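Let us start with the bonds that have to be made and broken in `O=[C:4]=[C:8](c1ccoc1)/[CH:1]=[CH:3]\[CH:9]=[CH2:7]>>O=[C:4]1[CH2:7][CH:9]=[CH:3][CH:1]=[C:8]1c1ccoc1`. C4-C7 forms, and it is the one new bond of the step. No bond breaks outright; each of the others changes its order. C8-C1 rises to a double bond. C3-C9 rises to a double bond too. C4-C8 drops to a single bond, C1-C3 drops to a single bond, and C9-C7 drops to a single bond. Can you see the ring? Read along the chain from the ketene carbon C4: C8 carries the furan ring, and then come C1, C3, C9 and the methylene end C7. That makes six carbons in a row, and joining the two ends of the chain gives a six-membered ring with a carbonyl group at C4. The step drawn here, read from left to right, is a six-electron ring closure of a dienylketene to a cyclohexa-2,4-dienone.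

Where do the structures come from? The saddle point and the minima on both sides were optimised at B3LYP-D3(BJ)/def2-SVP in the gas phase. Single points at B3LYP/6-31G(d) and M06-2X/6-311+G(d,p) then reuse those geometries. That leaves you two questions: how high is the barrier at each of these levels, and what does each change of level do to the number? One convention comes in here: barriers are counted from the reactant at its lowest located minimum; unless something else is named they are given in electronic energy, in the gas phase, at B3LYP-D3(BJ)/def2-SVP.

Take the differences to begin with. What happens on the move to the smaller name on the list, the one without the dispersion term in its title? Set against B3LYP-D3(BJ)/def2-SVP, B3LYP/6-31G(d)//B3LYP-D3(BJ)/def2-SVP raises the barrier, counted from the reactant at its lowest located minimum, by 1.4 kcal/mol, both in electronic energy in the gas phase. And on the move to a different functional with its own basis set? Set against B3LYP-D3(BJ)/def2-SVP, M06-2X/6-311+G(d,p)//B3LYP-D3(BJ)/def2-SVP raises the barrier, counted from the reactant at its lowest located minimum, by 2.9 kcal/mol, both in electronic energy in the gas phase.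

Now you can ask for the barriers themselves. With the saddle point and the minima on both sides kept as optimised at B3LYP-D3(BJ)/def2-SVP, the barrier in electronic energy above the reactant at its lowest located minimum in the gas phase comes to 9.1 kcal/mol at B3LYP-D3(BJ)/def2-SVP, 10.5 kcal/mol at B3LYP/6-31G(d) and 12.0 kcal/mol at M06-2X/6-311+G(d,p).

Turn now to the two ends of the step, the open-chain reactant and the ring product. How much energy lies between them? The calculation gives a reaction energy in electronic energy between the separate, relaxed molecules of the two sides at B3LYP-D3(BJ)/def2-SVP in the gas phase that comes to -32.4 kcal/mol. The next single point brings a reaction energy in electronic energy between the separate, relaxed molecules of the two sides at B3LYP/6-31G(d)//B3LYP-D3(BJ)/def2-SVP in the gas phase that comes to -31.6 kcal/mol. The remaining one brings a reaction energy in electronic energy between the separate, relaxed molecules of the two sides at M06-2X/6-311+G(d,p)//B3LYP-D3(BJ)/def2-SVP in the gas phase that comes to -30.9 kcal/mol.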